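On seeing the structures, the forecaster pictured a dipole with two unlike ends meeting a polarised double bond.

The step as drawn is `[CH:4]#[N+:9][NH-:3].O=C(C(F)(F)F)[C:1]1=[CH:5]CCC1>>O=C(C(F)(F)F)[C@@:1]12CCC[C@@H:5]1[CH:4]=[N:9][NH:3]2`. As drawn, from left to right, this step is a 1,3-dipolar cycloaddition of a nitrile imine to an alkene. Partner A is `[CH:4]#[N+:9][NH-:3]`, which bears N3, C4 and N9, and partner B is `O=C([C:1]1=[CH:5]CCC1)C(F)(F)F`, which bears C1 and C5.

What can be read off the drawing? Partner A is a chain of C4, N9 and N3, with a formal positive charge on N9 and a formal negative charge on N3. C4 and N9 share a triple bond, and C4 and N3 each bear a hydrogen. Partner B is a five-membered carbon ring whose double bond joins C1 and C5. C1 carries the trifluoroacetyl group and C5 carries a hydrogen. In the drawn product, C4-C5 and N3-C1 have formed and a new five-membered ring of C1, C5, C4, N9 and N3 has closed. C4-N9 drops to a double bond, while C5-C1 drops to a single bond, and the two rings share it. C1 now bears N3, C5, a ring methylene and the trifluoroacetyl group.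

What should this pair do, seen from the structures alone? The forecaster reasoned that C4 would carry the nucleophilic character of partner A. It reasoned that the trifluoroacetyl group would make C5 the most electrophilic position of partner B. The forecaster concluded that the dipole would donate into the empty orbital of the alkene. The forecaster argued that bond formation at C1 would be the less favoured half of the process. From a reactive dipole and an activated alkene one would expect a low barrier. A low barrier and a strongly exothermic step should mean an early transition state. Both forming bonds should then still be long, with N3-C1 the longer of the two. It guessed a figure for the barrier and for each of these lengths.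

How high is the climb? Energies are given in electronic energy at ωB97M-V/def2-TZVP//B3LYP-D3(BJ)/def2-SVP in the gas phase and a barrier is counted from the separated molecules, unless something else is named. The calculation arrives at a barrier of 2.5 kcal/mol at ωB97M-V/def2-TZVP//B3LYP-D3(BJ)/def2-SVP in the gas phase, in electronic energy, above the separated molecules. The blind forecast of 9.0 kcal/mol for the barrier in electronic energy above the separated molecules at ωB97M-V/def2-TZVP//B3LYP-D3(BJ)/def2-SVP in the gas phase turned out 6.5 kcal/mol too high. Across the whole step it finds a reaction energy of -65.7 kcal/mol at ωB97M-V/def2-TZVP//B3LYP-D3(BJ)/def2-SVP in the gas phase, in electronic energy, between the separate, relaxed molecules of the two sides.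

What does bending the two molecules into shape cost? The electronic distortion energy of partner B at B3LYP-D3(BJ)/def2-SVP in the gas phase, 4.9 kcal/mol, is smaller than that of partner A, 7.7 kcal/mol. Set against this cost stands an electronic interaction energy of -14.8 kcal/mol between the two distorted partners at the transition state at B3LYP-D3(BJ)/def2-SVP in the gas phase.

Which orbitals face each other across the narrower gap? The levels of the dipole are the HOMO of partner A at -6.5 eV at B3LYP-D3(BJ)/def2-SVP and the LUMO of partner A at -0.7 eV at B3LYP-D3(BJ)/def2-SVP. The ring molecule has the HOMO of partner B at -7.4 eV at B3LYP-D3(BJ)/def2-SVP and the LUMO of partner B at -2.3 eV at B3LYP-D3(BJ)/def2-SVP. The gap from the HOMO of partner B to the LUMO of partner A at B3LYP-D3(BJ)/def2-SVP, 6.7 eV, is larger than the gap from the HOMO of partner A to the LUMO of partner B at B3LYP-D3(BJ)/def2-SVP, 4.2 eV.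

Does charge pass between the molecules on the way up? Bond orders are Wiberg bond orders in the IAO basis and charges are IAO charges, at B3LYP-D3(BJ)/def2-SVP. Partner A has given up 0.13 e of charge at the transition state, and partner B has taken up 0.13 e of charge at the transition state. The atoms that meet can be read one by one. C4 starts with -0.22 e on C4 at the reactant end of the path and stands at -0.12 e on C4 at the transition state. Its neighbour in the chain end opposite, N3, starts with -0.40 e on N3 at the reactant end of the path and stands at -0.34 e on N3 at the transition state. In the ring, C5 begins with -0.05 e on C5 at the reactant end of the path and comes to -0.09 e on C5 at the transition state. C1 begins with -0.08 e on C1 at the reactant end of the path and comes to -0.07 e on C1 at the transition state.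

Where do the forming bonds stand in space? The new carbon-carbon bond comes to C4-C5 at 1.51 Å at the product end of the path. The optimised structure has C4-C5 at 2.23 Å at the transition state. The forecast of 2.20 Å for C4-C5 turned out 0.03 Å too short, which counts as a hit. Nitrogen and carbon finish with N3-C1 at 1.49 Å at the product end of the path. The same optimised structure holds N3-C1 at 2.62 Å at the transition state. The forecast of 2.55 Å for N3-C1 turned out 0.07 Å too short, which counts as a hit.

How far have the bonds come, then, at the top of the climb? The path runs in one stage, and along the path C4-C5 changes before N3-C1. The bond order of N3-C1 at the transition state, 0.13, is smaller than that of C4-C5, 0.29. C4-C5 has covered 28% of the way to its product bond order at the transition state, and N3-C1 has covered 13% of the way to its product bond order. Inside the reacting frame stand a bond order of 2.14 for C4-N9, a bond order of 1.52 for C5-C1 and a bond order of 1.52 for N9-N3. The two forming bonds have made 20% of their change in bond order on average. The blind forecast that the transition state would be early holds: this is an early transition state.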